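Let us put the step on the board and stay with it for a while: `O=C1CC[N+:6](=[CH2:7])[N-:1]1.c1coc(C[C:2]#[CH:8])n1>>O=C1CC[N:6]2[CH2:7][C:2](Cc3ncco3)=[CH:8][N:1]12`.

The left-hand molecule is a five-membered ring that holds a carbonyl group, two methylene groups and two adjacent nitrogen atoms. N1 carries the formal negative charge and sits directly on the carbonyl carbon. N6 carries the formal positive charge. It is bonded to N1 and to a ring methylene group, and it holds C7, a methylene carbon outside the ring, through a double bond. The atoms C7, N6 and N1 make a chain of three, with the two formal charges on its nitrogen atoms.

The right-hand molecule is a terminal alkyne. C8 is the outer carbon of the triple bond and bears a hydrogen. C2 is the inner carbon and bears a methylene group, and that methylene group links it to an oxazole ring through the ring carbon between oxygen and nitrogen.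

As drawn, from left to right, this step is a 1,3-dipolar cycloaddition of an azomethine imine to an alkyne.

Across the arrow, the drawing joins C7 to C2 and N1 to C8: two new bonds. C7-N6 drops to a single bond, and C2-C8, triple on the left, stands as a double bond on the right. The formal charges on N1 and N6 are gone in the product as drawn. The product has two five-membered rings that share a nitrogen-nitrogen bond. The oxazole ring and the carbonyl group appear on both sides of the arrow as they are.

We now need a common language for the climb. What follows is electronic energy at B3LYP-D3(BJ)/def2-SVP in the gas phase, with each barrier counted from the complex of the two partners, wherever nothing else is named. For the bonds, charges are IAO charges and bond orders are Wiberg bond orders in the IAO basis.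

Where on the path does the transition state lie? 37% of the stretch of the path in which the bonds change lies before the transition state. We turn to C7-C2 and N1-C8 at that place: at 37% of the stretch of the path in which the bonds change, the electronic energy at B3LYP-D3(BJ)/def2-SVP in the gas phase is 13.8 kcal/mol above the complex of the two partners, with C7-C2 at 2.21 Å (bond order 0.33), N1-C8 at 2.21 Å (0.29).

How high is the climb? The calculation gives a 13.8 kcal/mol barrier at B3LYP-D3(BJ)/def2-SVP in the gas phase, in electronic energy, above the complex of the two partners. Beside it stands a 16.4 kcal/mol barrier at ωB97M-V/def2-TZVP//B3LYP-D3(BJ)/def2-SVP in the gas phase, in electronic energy, above the complex of the two partners.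

How far have the two forming bonds come at the transition state? The two forming bonds have made 29% of their change in bond order at the transition state, on average: by that measure (under 40% early, over 60% late) it is early; where it lies on the way, in per cent of the stretch, is another measure. The path runs in one stage.

We stay with C7-C2 and N1-C8 and move on along the stretch: at 97% of the stretch of the path in which the bonds change, the electronic energy at B3LYP-D3(BJ)/def2-SVP in the gas phase is 35.8 kcal/mol below the complex of the two partners, with C7-C2 at 1.54 Å (bond order 0.97), N1-C8 at 1.53 Å (0.98). The point at 97% of that stretch is not the path's end: its energy stands 16.0 kcal/mol above the minimum at the product end of the path. For the step as drawn we have a reaction energy of -51.8 kcal/mol at B3LYP-D3(BJ)/def2-SVP in the gas phase, in electronic energy, between the minima at the two ends of the path.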